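I start from the drawing: `COC[C:6]#[N+:1][S-:5].C1C[C:7](=[O:8])CCO1>>COC[C:6]1=[N:1][S:5][O:8][C:7]12CCOCC2`. On the left, C6 carries a methoxymethyl group and is drawn with a triple bond to N1. N1 bears a positive formal charge, and S5, attached to it, bears a negative one. The other partner is a six-membered ring with one oxygen in it and a carbonyl group. C7 is the carbonyl carbon, with a methylene group on each side, and O8 is its oxygen.

On the right, C6-C7 is a new bond and S5-O8 is a new bond. C7-O8 drops to a single bond. C6-N1 is drawn double there. The new ring holds five atoms: one nitrogen, one sulfur, one oxygen and two carbons. C7 then belongs to both rings.

As drawn, from left to right, this step is a 1,3-dipolar cycloaddition of a nitrile sulfide to a carbonyl group. This way round is one of two ways in which these two partners could add; calculation alone does not settle which way such partners take in an experiment.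

Now I have my questions. How high is the saddle point? Above what do I count it? Does its height stay put from one method to another? Does a surrounding medium move it?

I need a convention before any energy: energies are given in electronic energy at ωB97M-V/def2-TZVP//B3LYP-D3(BJ)/def2-SVP in the gas phase and a barrier is counted from the separated molecules, unless something else is named. With that fixed, the climb comes out as a 20.6 kcal/mol barrier at ωB97M-V/def2-TZVP//B3LYP-D3(BJ)/def2-SVP in the gas phase, in electronic energy, above the separated molecules.

I count the same saddle point once again, from another starting point, and I read a 29.2 kcal/mol barrier at ωB97M-V/def2-TZVP//B3LYP-D3(BJ)/def2-SVP in the gas phase, in electronic energy, above the complex of the two partners.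

How far apart do the two zeros lie on the level of the geometries? Counted from the complex of the two partners the barrier in electronic energy at B3LYP-D3(BJ)/def2-SVP in the gas phase is 12.3 kcal/mol higher than counted from the separated molecules. Keep basis-set superposition in mind: with a double-zeta basis, partners that sit close use each other's basis functions, so the complex and the saddle point both come out a few kcal/mol too low relative to the separated molecules.

I move on to the methods, keeping the structures untouched. Side by side, level after level on the same structures (the saddle point and the minima on both sides, from B3LYP-D3(BJ)/def2-SVP), the barrier in electronic energy above the separated molecules in the gas phase reads 15.0 kcal/mol at B3LYP-D3(BJ)/def2-SVP, 21.7 kcal/mol at M06-2X/6-311+G(d,p), 14.2 kcal/mol at PBE0-D3(BJ)/def2-SVP, 19.2 kcal/mol at ωB97X-D/def2-SVP and 20.6 kcal/mol at ωB97M-V/def2-TZVP.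

I take the shifts one at a time. The first one is this: with B3LYP-D3(BJ)/def2-SVP as the reference, M06-2X/6-311+G(d,p)//B3LYP-D3(BJ)/def2-SVP gives a barrier, counted from the separated molecules, that is 6.7 kcal/mol higher, in electronic energy in the gas phase. Then comes the next: with B3LYP-D3(BJ)/def2-SVP as the reference, ωB97X-D/def2-SVP//B3LYP-D3(BJ)/def2-SVP gives a barrier, counted from the separated molecules, that is 4.2 kcal/mol higher, in electronic energy in the gas phase. I finish the methods here: with B3LYP-D3(BJ)/def2-SVP as the reference, PBE0-D3(BJ)/def2-SVP//B3LYP-D3(BJ)/def2-SVP moves the barrier, counted from the separated molecules, by no more than 0.8 kcal/mol, in electronic energy in the gas phase: the two values count as about the same.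

The medium comes last, and each solvent has two continuum models. I begin with one solvent: going from the gas phase to a conductor-like polarizable continuum model of toluene at B3LYP-D3(BJ)/def2-SVP, in electronic energy, raises the barrier, counted from the separated molecules, by 2.3 kcal/mol, and going from the gas phase to the SMD (solvation model based on density) continuum model of toluene at B3LYP-D3(BJ)/def2-SVP, in electronic energy, raises the barrier, counted from the separated molecules, by 4.0 kcal/mol. I turn to the other solvent: going from the gas phase to a conductor-like polarizable continuum model of acetonitrile at B3LYP-D3(BJ)/def2-SVP, in electronic energy, raises the barrier, counted from the separated molecules, by 4.2 kcal/mol, and going from the gas phase to the SMD (solvation model based on density) continuum model of acetonitrile at B3LYP-D3(BJ)/def2-SVP, in electronic energy, raises the barrier, counted from the separated molecules, by 5.4 kcal/mol.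

Where does the step lead? The path ends with a reaction energy of -5.0 kcal/mol at B3LYP-D3(BJ)/def2-SVP in the gas phase, in electronic energy, between the minima at the two ends of the path. It also carries a reaction energy of -18.5 kcal/mol at ωB97M-V/def2-TZVP//B3LYP-D3(BJ)/def2-SVP in the gas phase, in electronic energy, between the minima at the two ends of the path.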